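Which bonds have to be made and broken here, label by label? Read them off the reaction as drawn: `[H]/[N:4]=[C:8](/C=C)[CH:7](O)[CH2:6][NH2:3]>>C=C/[C:8]([NH2:4])=[CH:7]\O.[NH:3]=[CH2:6]`. The bonds that change in this step: a hydrogen-nitrogen bond forms, a carbon-carbon bond breaks, a hydrogen-nitrogen bond breaks, a carbon-carbon single bond becomes a double bond, a carbon-nitrogen single bond becomes a double bond and a carbon-nitrogen double bond becomes a single bond; the members of its class, steps that start from one molecule, drawn from a public data set and recomputed here, share this pattern. In the steps of one class the same bonds change and the same ones share an atom; the members have at most 10 non-hydrogen atoms.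

You make one bond, N4-H3, and you break two, N3-H3 and C7-C6. What is the starting molecule? It is `[H]/[N:4]=[C:8](/C=C)[CH:7](O)[CH2:6][NH2:3]`, an open chain that carries an imine and a primary amine, linked through C7 and C6. N4 is the imine nitrogen, with one hydrogen and a double bond to C8. C8 also bears a vinyl group and is joined to C7. C7 bears a hydroxyl group and one hydrogen. C6 is a methylene carbon between C7 and N3, and N3 is the amine nitrogen, with two hydrogens, one of them H3. Where does H3 go? It passes from N3 to N4. At the saddle point, the reacting atoms N4, H3, N3, C6, C7 and C8 form a ring of six atoms. What comes out? Two molecules. In methanimine, `[CH2:6]=[NH:3]`, C6-N3 rises to a double bond and N3 now bears one hydrogen. In `C=C/[C:8]([NH2:4])=[CH:7]\O`, C7-C8 rises to a double bond, C8-N4 drops to a single bond, and N4 now bears two hydrogens as an amino group, which makes this product an amino enol.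

The geometries come from B3LYP-D3(BJ)/def2-SVP; the barriers, electronic energies in the gas phase, count from the minimum at the reactant end of the path. Between M06-2X/def2-TZVP and ωB97M-V/def2-TZVP this step's barrier moves by +2.4 kcal/mol: from 46.9 kcal/mol to 49.3 kcal/mol. For that change the class's median is +1.7 kcal/mol over 46 steps computed alike; eight of ten lie between +1.1 kcal/mol and +2.3 kcal/mol; this step lies over the upper end of that span. Add the class's median to a barrier at M06-2X/def2-TZVP: in eight of ten or more of these steps the sum lay within 0.6 kcal/mol of the barrier at ωB97M-V/def2-TZVP; on a next step of the class allow for as much. Taken as it is, this step's barrier at M06-2X/def2-TZVP misses the one at ωB97M-V/def2-TZVP by 2.4 kcal/mol; once the median is added the distance is 0.7 kcal/mol (the sum: 48.6 kcal/mol): outside the allowance. This step is one of the 46 steps counted.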